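In `C[N+:8]([C-:1](c1cccc(C(F)(F)F)c1)[CH:7]=[CH2:6])=[CH2:3]>>C[N:8]1[C:1](c2cccc(C(F)(F)F)c2)=[CH:7][CH2:6][CH2:3]1`, C3-C6 is the bond to be made. N8-C3 drops to a single bond, and C7-C6 drops to a single bond. As drawn, from left to right, this step is a 1,5-electrocyclisation of a C-vinyl azomethine ylide.

What is the reactant? It holds an open chain of five atoms, running C3, N8, C1, C7, C6. N8 carries the formal plus charge and C1 the formal minus charge. Besides its double bond to C3, a methylene end, N8 bears a methyl group. C1 links N8 to C7 and bears a benzene ring, which has a trifluoromethyl group meta to the point of attachment. C7 carries one hydrogen and is double-bonded to C6, the second methylene end.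

Which atoms have to meet, and what happens to the bonds between them? The two methylene ends, C3 and C6, are the termini of the chain, so the chain can close on itself. C3-C6 forms. C1-C7 rises to a double bond.

What is new in the product? It has a five-membered ring of N8, C1, C7, C6 and C3, and it carries no formal charge. C3 and C6 are now ring methylene groups joined to each other. N8 is a neutral ring nitrogen that still bears its methyl group, and C1 bears the substituted benzene ring at one end of the ring's double bond.

Counted from the reactant at its lowest located minimum: electronic energies, gas phase, geometries from B3LYP-D3(BJ)/def2-SVP throughout. This step's barrier reads 11.1 kcal/mol at B3LYP-D3(BJ)/def2-SVP and 9.5 kcal/mol at ωB97M-V/def2-TZVP, a move by -1.6 kcal/mol. That move has a median of -1.6 kcal/mol in its class (49 steps computed alike) and runs from -1.9 kcal/mol to -0.7 kcal/mol in eight of ten: this step lies inside that span. Add the class's median to a barrier at B3LYP-D3(BJ)/def2-SVP: in eight of ten or more of these steps the sum lay within 0.9 kcal/mol of the barrier at ωB97M-V/def2-TZVP; on a next step of the class allow for as much. For this step too the sum came within the allowance: 9.5 kcal/mol, 0.0 kcal/mol from its barrier at ωB97M-V/def2-TZVP; with nothing added the two barriers lie 1.6 kcal/mol apart; this step is one of the 49 steps counted.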